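I need the bonds that are made and broken in `[H]/N=[C:5](\[C:4]#C)[NH:7][C:3](C)=O>>C#[C:4][C:3](C)=O.N=[C:5]=[NH:7]`. C3-C4 forms. C5-C4 breaks. N7-C3 breaks too. N7-C5 rises to a double bond. That is my list, and I commit to it.

Now the atoms. C5 has three neighbours: N7, C4 and a second nitrogen, doubly bonded and carrying its hydrogen. N7 links C5 to C3. C3 is a carbonyl carbon with a methyl group. C4 carries a triple bond to a terminal carbon. So C4 moves from C5 to C3, and C3 parts from N7. One molecule becomes two: `C#[C:4][C:3](C)=O` carries C3 bonded to C4, and `N=[C:5]=[NH:7]` carries C5 bonded to N7. At the saddle point the reacting atoms form a ring of four atoms: C3, C4, C5 and N7.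

Next, where the structures come from. The saddle point and the minima on both sides were optimised at B3LYP-D3(BJ)/def2-SVP. Every other level here is a single point on those structures. I have three open questions. How high is the barrier at the geometry's own level? What is the reaction energy there? What does each other level give, and by how much does its barrier differ?

Time for energies. Barriers are counted from the minimum at the reactant end of the path; unless something else is named they are given in electronic energy, in the gas phase, at B3LYP-D3(BJ)/def2-SVP. The calculation gives an 80.5 kcal/mol barrier in electronic energy above the minimum at the reactant end of the path at B3LYP-D3(BJ)/def2-SVP in the gas phase. Beside that barrier stands a reaction energy in electronic energy between the minima at the two ends of the path at B3LYP-D3(BJ)/def2-SVP in the gas phase that comes to 27.3 kcal/mol.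

I take the levels one functional at a time, and I begin with the one that leaves out the dispersion term. Here I get an 80.6 kcal/mol barrier in electronic energy above the minimum at the reactant end of the path at B3LYP/def2-SVP//B3LYP-D3(BJ)/def2-SVP in the gas phase. For the two ends I get a reaction energy in electronic energy between the minima at the two ends of the path at B3LYP/def2-SVP//B3LYP-D3(BJ)/def2-SVP in the gas phase that comes to 26.3 kcal/mol. What does the dispersion term do to the barrier? At B3LYP-D3(BJ)/def2-SVP, in electronic energy, the D3(BJ) dispersion term moves the barrier, counted from the minimum at the reactant end of the path, by 0.0 kcal/mol, which counts as about the same.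

Now I change functional and basis set at once. The single points yield an 83.5 kcal/mol barrier in electronic energy above the minimum at the reactant end of the path at M06-2X/def2-TZVP//B3LYP-D3(BJ)/def2-SVP in the gas phase. Then comes a reaction energy in electronic energy between the minima at the two ends of the path at M06-2X/def2-TZVP//B3LYP-D3(BJ)/def2-SVP in the gas phase that comes to 25.1 kcal/mol. How far apart are this barrier and the one from the geometry's own level? Going from B3LYP-D3(BJ)/def2-SVP to M06-2X/def2-TZVP//B3LYP-D3(BJ)/def2-SVP, in electronic energy in the gas phase, raises the barrier, counted from the minimum at the reactant end of the path, by 3.0 kcal/mol.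

One level remains. On the saddle point and both minima I find an 83.1 kcal/mol barrier in electronic energy above the minimum at the reactant end of the path at ωB97M-V/def2-TZVP//B3LYP-D3(BJ)/def2-SVP in the gas phase. Next to it I write down a reaction energy in electronic energy between the minima at the two ends of the path at ωB97M-V/def2-TZVP//B3LYP-D3(BJ)/def2-SVP in the gas phase that comes to 25.0 kcal/mol. I ask the same question of this barrier. Going from B3LYP-D3(BJ)/def2-SVP to ωB97M-V/def2-TZVP//B3LYP-D3(BJ)/def2-SVP, in electronic energy in the gas phase, raises the barrier, counted from the minimum at the reactant end of the path, by 2.6 kcal/mol.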